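`[n:1]1c(C(=O)NCc2ccccc2OCC(F)(F)F)c(C(F)F)[c:6]([n:10]1-[c:5]1[cH:2]ccc[c:7]1[F:9])-[c:3]1cccc[cH:8]1`

This molecule is built on a pyrazole, a five-membered ring with N1 and N10 bonded side by side. N10 carries a fluorophenyl ring through N10-C5, and C6 carries a plain phenyl ring through C6-C3. The next ring carbon bears a difluoromethyl group, and the carbon after it, bonded to N1, holds an amide that leads through a methylene to a benzene ring with a trifluoroethoxy group. `[n:1]1c(C(=O)NCc2ccccc2OCC(F)(F)F)c(C(F)F)[c:6]([n:10]1-[c:5]1[cH:2]ccc[c:7]1[F:9])-[c:3]1cccc[cH:8]1` The part that moves is the fluorophenyl ring, turning about N10-C5. No bond forms or breaks: this is the passage of two linked aromatic rings through one plane. Of the four atoms beside the axis, C7 bears a fluorine, C2 bears a hydrogen, C6 bears an aryl ring and N1 is bare. Going through the plane brings C6 past C2 and N1 past C7. The origin of both geometries and energies is OrbMol v2, which is a neural network potential.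

The forecaster took the phenyl on C6 as the main steric feature: without it an aryl on a pyrazole nitrogen would lie fairly close to flat, helped by conjugation and the wide exterior angles of a five-membered ring, but with it the moving ring had to twist away. In the flat form the forecaster pictured the small side of the ring, C2 with H2, pressed against C6 and its phenyl, while F9 faced the lone pair of N1, a contact judged not very crowded but electrostatically repulsive. That route, the forecaster reasoned, avoided the worse arrangement of fluorine against phenyl and still paid a modest penalty. The forecaster supposed that the phenyl on C6 would turn nearly perpendicular to the pyrazole, showing its face to H2 and limiting the contact to C3. The forecaster also allowed for splaying of the exterior angles at N10 and C6 and a slight bend at N10-C5, and thought these relaxations, with some conjugation regained when flat, would keep the barrier low. For the start, the forecaster settled on a large but not perpendicular twist, as the fluorine, its neighbouring lone pair and the phenyl all pushed that way. The barrier was put down mainly to strain between hydrogen and phenyl, with a further small share from fluorine against the nitrogen lone pair.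

Now the calculation. The potential approximates ωB97M-V with def2-TZVPD. At the transition state the twist about N10-C5 comes to 0°; it is about 65° before the turn and about 65° after the turn. The guess for the twist at the start, 58°, lay about 7° too narrow. The dihedral angle C6-N10-C5-C7 is 180° in the transition state. N10-C5 runs from 1.42 Å before the turn to 1.43 Å at the saddle point and to 1.42 Å after the turn. At the saddle point the angle C6-N10-C5 comes to 131°; it is 127° before the turn and 127° after the turn. Where C6 passes C2, C3···H2 closes to 2.26 Å at the transition state. Where N1 passes C7, the nearest approach is N1···F9 at 2.56 Å. A turn about C6-C3 comes with the motion.

The measure is gas-phase electronic energy, from the first minimum. The turn carries a barrier of 7.6 kcal/mol. One initial conformer stands behind the barrier. The guess for the barrier, 5.5 kcal/mol, ended up 2.1 kcal/mol too low. End minus start comes to 0.0 kcal/mol, and the two count as level. A second flat form, C6 beside C7, was left out.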